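`C[CH:3]=[C:2]=O.Fc1ccc([CH:5]=[O:4])cc1`

Which bonds have to be made and broken between C3, C2, O4 and C5 in `C[CH:3]=[C:2]=O.Fc1ccc([CH:5]=[O:4])cc1>>C[C@@H:3]1[C:2](=O)[O:4][C@H:5]1c1ccc(F)cc1`?

The step drawn here, read from left to right, is a [2+2] cycloaddition of a ketene with a carbonyl compound to a beta-lactone.

Two bonds have to be made, and each of them runs between the two molecules. C3-C5 forms, joining the methyl-bearing ketene carbon to the carbonyl carbon of the aldehyde. C2-O4 forms, joining the central ketene carbon to the carbonyl oxygen of the aldehyde. Nothing has to be broken outright as drawn. C3-C2 drops to a single bond, and C5-O4 drops to a single bond.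

Now look at what sits on these atoms. The molecule on the left, `C[CH:3]=[C:2]=O`, is methylketene. Its C2 stands in the middle of two double bonds, one to C3 and one to an oxygen that carries no label. C3 bears a methyl group and one hydrogen. The molecule on the right, `[O:4]=[CH:5]c1ccc(F)cc1`, is para-fluorobenzaldehyde. Its C5 bears one hydrogen and a benzene ring, and the fluorine stands on the ring position opposite C5. O4 is bonded to C5 alone.

Each molecule gives two atoms to what is new in the product, `C[C@@H:3]1[C:2](=O)[O:4][C@H:5]1c1ccc(F)cc1`: a four-membered ring of C3, C2, O4 and C5. C2 now bears the unlabelled oxygen as a carbonyl group, and O4 links C2 to C5, which makes the ring a cyclic ester. C3 bears its methyl group and its hydrogen, C5 its hydrogen and the fluorinated benzene ring, and both carbons are drawn as stereocentres.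

In this class two molecules meet at the saddle point; level, geometries and harmonic frequencies: B3LYP-D3(BJ)/def2-SVP, gas phase; both barriers count from the separated molecules.

Zero-point energy is what a molecule's vibrations keep at absolute zero; a barrier takes in its change from starting point to saddle point.

This reaction's barrier: 15.4 kcal/mol in electronic energy, 16.9 kcal/mol with zero-point energy; the correction is +1.5 kcal/mol.

Over 380 counted reactions of the class: a median of +1.6 kcal/mol, +1.2 kcal/mol to +1.9 kcal/mol for four in five.

A margin of 0.4 kcal/mol around the electronic barrier plus 1.6 kcal/mol took in at least four in five of these reactions: keep it for a further reaction.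

For this reaction the sum is 17.0 kcal/mol, the computed barrier 16.9 kcal/mol: a gap of 0.1 kcal/mol, inside the margin.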